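`C[S@@:5](=[O:9])[S:8][CH2:6]c1ccc(C#N)cc1`

Start with what sits around the reacting atoms. S5 carries a methyl group and the oxygen O9, and it is tied to a second sulfur, S8. S8 leads to the benzylic carbon C6, which holds the hydrogen H6 and a benzene ring with a cyano group para to C6.

The reaction as drawn is `C[S@@:5](=[O:9])[S:8][CH2:6]c1ccc(C#N)cc1>>C[S:5][OH:9].N#Cc1ccc([CH:6]=[S:8])cc1`.

As drawn, from left to right, this step is a syn elimination of a thiosulfinate over five centres, giving a thiocarbonyl compound and a sulfenic acid.

O9 picks up H6, so the H6-O9 bond forms. The H6-C6 bond breaks, and the S8-S5 bond breaks. C6-S8 rises to a double bond and S5-O9 drops to a single bond. At the transition state the reacting atoms form a ring of five atoms.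

From these structures alone, what should the climb cost? The forecaster assumed that the sulfur-sulfur bond would be long and weak, and that stretching it would be cheap. The sulfinyl oxygen should act as a good internal base. The forecaster reasoned that the cyano-bearing ring would help the benzylic hydrogen leave. The forecaster concluded that the barrier should lie below that of a typical sulfoxide.

The forecaster reasoned that a strong carbon-hydrogen bond and a weak sulfur-sulfur bond would go, while a strong oxygen-hydrogen bond and a poor carbon-sulfur pi bond would come. It concluded that the step should end uphill in electronic energy.

Now for figures: barriers are counted from the reactant at its lowest located minimum; unless something else is named they are given in electronic energy, in the gas phase, at ωB97M-V/def2-TZVP//B3LYP-D3(BJ)/def2-SVP. For the climb itself, the calculation gives a barrier of 24.5 kcal/mol in electronic energy above the reactant at its lowest located minimum at ωB97M-V/def2-TZVP//B3LYP-D3(BJ)/def2-SVP in the gas phase.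

The blind forecast of 29.0 kcal/mol for the barrier in electronic energy above the reactant at its lowest located minimum at ωB97M-V/def2-TZVP//B3LYP-D3(BJ)/def2-SVP in the gas phase lies 4.5 kcal/mol over the calculated value.

A chemist heating a flask cares about more than the bare electronic energy, so the next figures add the other terms. With zero-point energy included, the saddle point stands at a barrier of 21.0 kcal/mol in electronic energy with zero-point energy above the reactant at its lowest located minimum at ωB97M-V/def2-TZVP//B3LYP-D3(BJ)/def2-SVP in the gas phase.

The enthalpy of activation is the heat that a mole of reactant has to take up at constant pressure to reach the saddle point. For this step the calculation has a barrier of 20.8 kcal/mol in enthalpy above the reactant at its lowest located minimum at ωB97M-V/def2-TZVP//B3LYP-D3(BJ)/def2-SVP in the gas phase.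

The harmonic treatment of free energy gives a barrier of 21.2 kcal/mol in free energy (harmonic, 1 atm) above the reactant at its lowest located minimum at ωB97M-V/def2-TZVP//B3LYP-D3(BJ)/def2-SVP in the gas phase. Handling the low modes after Grimme gives a barrier of 21.1 kcal/mol in free energy (low modes after Grimme, 1 atm) above the reactant at its lowest located minimum at ωB97M-V/def2-TZVP//B3LYP-D3(BJ)/def2-SVP in the gas phase. On the molar standard state, the two treatments come to a barrier of 21.2 kcal/mol in free energy (harmonic, 1 M) above the reactant at its lowest located minimum at ωB97M-V/def2-TZVP//B3LYP-D3(BJ)/def2-SVP in the gas phase and a barrier of 21.1 kcal/mol in free energy (low modes after Grimme, 1 M) above the reactant at its lowest located minimum at ωB97M-V/def2-TZVP//B3LYP-D3(BJ)/def2-SVP in the gas phase.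

From where else can the climb be counted? The path has a starting point of its own, and from there the calculation has a barrier of 24.5 kcal/mol in electronic energy above the minimum at the reactant end of the path at ωB97M-V/def2-TZVP//B3LYP-D3(BJ)/def2-SVP in the gas phase.

Where does the step lead? The path shows a reaction energy in electronic energy between the minima at the two ends of the path at ωB97M-V/def2-TZVP//B3LYP-D3(BJ)/def2-SVP in the gas phase that comes to 16.5 kcal/mol. The path also shows a reaction energy in electronic energy between the minima at the two ends of the path at B3LYP-D3(BJ)/def2-SVP in the gas phase that comes to 5.3 kcal/mol. The two sides give a reaction energy in electronic energy between the separate, relaxed molecules of the two sides at ωB97M-V/def2-TZVP//B3LYP-D3(BJ)/def2-SVP in the gas phase that comes to 20.0 kcal/mol.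

The blind forecast of 12.0 kcal/mol for the reaction energy in electronic energy between the separate, relaxed molecules of the two sides at ωB97M-V/def2-TZVP//B3LYP-D3(BJ)/def2-SVP in the gas phase lies 8.0 kcal/mol under the calculated value.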